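How high is the barrier for this step? Turn to the drawing of this rhodium complex, which takes you from start to end: `[Rh+2:3]<-1<-2<-3<-4([O:6]C(C)=[O:2])(<-[n:4]5c(cc(-c6ccccc6)c6ccccc65)-c5nccc[cH:5]5)<-[cH]5[cH]1[cH]4[cH-]3[cH]52>>[Rh+2:3]<-1<-2<-3<-45(<-[cH]6[cH-]1[cH]4[cH]2[cH]63)(<-[O:6]=C(C)[OH:2])<-[n:4]1c2ccccc2c(cc1-c1[c:5]5cccn1)-c1ccccc1`. The step is a carbon-hydrogen cleavage at rhodium in which a bound carboxylate takes the hydrogen. In the drawing Rh3-C5 and H5-O2 form while C5-H5 breaks. Both energies and geometries were taken from OrbMol v2 (a neural network potential). What sits on the metal? At the start Rh3 carries cyclopentadienyl and acetate. Rh3 also carries N4 of a quinoline, whose neighbouring carbon bears a pyridine ring with C5 and H5, and a phenyl group sits farther round the quinoline. At the start C5 is within reach of Rh3, a contact that is not drawn. This is a single step of the cycle, from a complex treated as formed.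

The forecaster, given a note on the starting form, the drawing and the kind of step, and no number, judged the start to be well along the path: acetate held the metal through one oxygen, its free oxygen O2 sat by H5, and C5 already touched the metal, leaving only the proton shift and some tightening of the chelate to pay for. It took the unsubstituted cyclopentadienyl ring for a weak donor that left the cationic metal electrophilic, which favoured attachment at C5 and acidified H5. It noted that C5 lay on an electron-poor pyridine ring, which made the proton easier to remove and promised a strong metal-carbon bond. Against this it weighed the ring system, which had to become nearly coplanar to form the metallacycle and pushed the benzo part of the quinoline toward the cyclopentadienyl ring and the acetate, while it set the distant phenyl group aside. It therefore looked for a modest barrier and a mildly downhill step, with a true metal-aryl bond gained, the strong metal-carboxylate hold lost and acetic acid kept on the metal through its carbonyl oxygen. It pictured a fairly central saddle for the proton, with Rh3-C5 already near bonding length and C5-H5 well stretched.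

Now set that reasoning beside the calculation. OrbMol v2 imitates ωB97M-V/def2-TZVPD, and a small network taught at this level on like steps corrected the electronic energies. The complex carries one positive charge overall, with no counterion. Energies are gas-phase electronic energy, counted from the starting form. The path passes through a saddle point 3.7 kcal/mol above the start. The barrier is that of a single initial conformer. Keep two terms of the bookkeeping in view before you judge the forecast. The start is the form with one carboxylate arm free, and the cost of getting there from the chelate is left out. Electronic energies include no zero-point energy, while a hydrogen moves in this step. The guess for the barrier, 8.0 kcal/mol, proved 4.3 kcal/mol too high.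

Where does the step finish? The end lies 16.6 kcal/mol below the start, which leaves a barrier that comes to 20.3 kcal/mol for the way back. On end minus start the forecaster offered -4.0 kcal/mol, which is 12.6 kcal/mol too high.

How does the geometry compare? Begin with the atoms of the new ring. Rh3-C5 passes from 2.49 Å before the step to 2.20 Å in the transition structure and to 2.02 Å after the step. The guess of 2.18 Å for Rh3-C5 in the transition structure lay 0.02 Å too short. Then track the hydrogen on its way across, first where it leaves. C5-H5 goes from 1.09 Å before the step to 1.27 Å at the saddle point. The forecast of 1.33 Å for C5-H5 at the transition state came out 0.06 Å too long. Where it arrives, you read this. H5-O2 passes from 1.41 Å at the saddle point to 0.98 Å after the step. At the saddle point the angle C5-H5-O2 comes to 166°. Last, take the frame around the metal. At the saddle point Rh3-O6 measures 2.06 Å; it is 2.02 Å before the step and 2.14 Å after the step. The angle O6-Rh3-C5 is 101° in the transition structure. The angle N4-Rh3-C5 moves from 78° at the transition state to 79° after the step.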